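Let us walk through this case the way the forecaster had to. What could the forecaster see? It had the structures, the list of bonds that change, the level, the medium and the question asked. What could it not see? Any number of the calculation. You now get the same view, so take a moment with the reaction it had in front of it: `C/[C:3](C1CCCC1)=[S+:2]\[O-:4].FC(F)(F)[C:7]#[CH:9]>>C[C@:3]1(C2CCCC2)[S:2][O:4][CH:9]=[C:7]1C(F)(F)F`.

The step drawn here, read from left to right, is a 1,3-dipolar cycloaddition of a sulfine (a thiocarbonyl oxide) to an alkyne.

Partner A is `C/[C:3](=[S+:2]\[O-:4])C1CCCC1`, which bears S2, C3 and O4, and partner B is `[CH:9]#[C:7]C(F)(F)F`, which bears C7 and C9.

Read the left side with me, atom by atom. In partner A, C3 carries a methyl group and a cyclopentyl group and is double-bonded to S2. S2 bears a positive formal charge, and the O4 attached to it bears a negative one. In partner B, C9 is the terminal carbon of the triple bond, and C7 carries the trifluoromethyl group.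

Now the right side. The product holds a ring of five atoms: C3, S2, O4, C9 and C7. Two bonds form, C3-C7 and O4-C9. C3-S2 drops to a single bond, and the triple bond C7-C9 appears as a double bond in the ring.

What would somebody holding only these drawings make of the step? The forecaster reasoned that O4 would carry most of the negative charge of partner A. It reasoned that C9 should be the carbon to accept a nucleophile, since the negative charge would then sit next to the fluorinated carbon. It expected the O4-C9 distance at the saddle point to be the short one of the pair. It expected C3-C7 to stand farther out, because carbon-carbon bonds should form from a greater distance and this one should be delayed. The forecaster pictured one bond well along and the other partly formed, and it concluded that the transition state would be central. What about the height of the climb? The forecaster thought that the trifluoromethyl group should ease it, but that the two groups on C3, the cost of uniting two molecules and the loss of alkyne conjugation would hold the barrier up; that last premise was mistaken, since this alkyne is not conjugated.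

Now turn to the calculation, and begin with the overall course of the step. The path runs in one stage.

Which distances does the saddle point have? The optimised structure has C3-C7 at 2.41 Å at the transition state; the forecast of 2.30 Å for C3-C7 came out 0.11 Å too short, which counts as a hit.

And the carbon-oxygen contact? Here you find O4-C9 at 2.00 Å, and the forecast of 2.00 Å for O4-C9 came out exactly right, which counts as a hit.

Where do these two contacts finish? The path closes with C3-C7 at 1.53 Å at the product end of the path and O4-C9 at 1.34 Å.

How far have the bonds come at the saddle point? You need one convention for that question: the bond orders are of Wiberg's kind, in the IAO basis and the charges are IAO charges, at B3LYP-D3(BJ)/def2-SVP. C3-C7 has made 25% of its change in bond order at the transition state, and O4-C9 has made 31% of its change in bond order. On average the two forming bonds stand at 28% of their change in bond order, and the computed structure has a synchronicity of 0.89 at the transition state. The other three bonds on the list show a C3-S2 bond order of 1.35 at the transition state, a C7-C9 bond order of 2.46 and an S2-O4 bond order of 1.12.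

The blind forecast that the transition state would be central does not hold: this is an early transition state.

Which way does charge go on the way there? Partner A has given up 0.10 e of charge at the transition state, and partner B has taken up 0.10 e of charge at the transition state. Which orbital pair stands closer? The gap from the HOMO of partner B to the LUMO of partner A at B3LYP-D3(BJ)/def2-SVP, 7.2 eV, is larger than the gap from the HOMO of partner A to the LUMO of partner B at B3LYP-D3(BJ)/def2-SVP, 5.9 eV.

Now for the energies, and first the convention behind them: barriers are counted from the separated molecules; unless something else is named they are given in enthalpy, in the gas phase, at ωB97X-D/def2-TZVP//B3LYP-D3(BJ)/def2-SVP. What does it cost to bring the two partners into their saddle-point shapes, and what comes back once they meet? The 13.0 kcal/mol of electronic energy to distort partner A, the 11.8 kcal/mol of electronic energy to distort partner B and the electronic interaction energy of -18.6 kcal/mol between them add up to the barrier of 6.2 kcal/mol in electronic energy above the separated molecules at B3LYP-D3(BJ)/def2-SVP in the gas phase.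

What does the whole step deliver, from left to right? The calculation arrives at a reaction energy in enthalpy between the separate, relaxed molecules of the two sides at ωB97X-D/def2-TZVP//B3LYP-D3(BJ)/def2-SVP in the gas phase that comes to -52.7 kcal/mol.

Last, how high is the climb itself? On the geometries optimised at B3LYP-D3(BJ)/def2-SVP, the saddle point's and those of the minima on both sides, the barrier in enthalpy above the separated molecules in the gas phase comes to 6.7 kcal/mol at B3LYP-D3(BJ)/def2-SVP, 16.7 kcal/mol at B3LYP-D3(BJ)/def2-TZVP, 18.6 kcal/mol at M06-2X/def2-TZVP, 15.0 kcal/mol at ωB97X-D/6-311+G(d,p) and 21.3 kcal/mol at ωB97X-D/def2-TZVP.

The blind forecast of 18.0 kcal/mol for the barrier in enthalpy above the separated molecules at ωB97X-D/def2-TZVP//B3LYP-D3(BJ)/def2-SVP in the gas phase came out 3.3 kcal/mol too low.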